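In `CO[C:3]1=[CH:8][C:9](=O)[C@H:2]1C(F)F>>CO/[C:3]([CH:8]=[C:9]=O)=[CH:2]/C(F)F`, one bond has to break, C9-C2, and no new bond forms. Three other bonds change their order: C9-C8 rises to a double bond, C3-C2 rises to a double bond, and C8-C3 drops to a single bond. As drawn, the reactant holds a four-membered ring of C2, C3, C8 and C9, with the carbonyl oxygen on C9, the methoxy group on C3 and the difluoromethyl group on C2. The product has no ring: its chain runs from C2 through C3 and C8 to C9, and C9 carries double bonds to C8 and to its oxygen. C2 is a stereocentre in the reactant and a carbon of a double bond in the product. As drawn, from left to right, this step is an electrocyclic ring opening of a cyclobutenone to a vinylketene.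

The saddle point and the minima on both sides were optimised at B3LYP-D3(BJ)/def2-SVP, and each other level is a single point on those geometries. Every barrier in this discussion belongs to the level named with it. How high is the barrier at the level that located the saddle point? What do the two other levels give on the same structures? And how far does each of them stand from the geometry's own level?

What follows is electronic energy at B3LYP-D3(BJ)/def2-SVP in the gas phase wherever nothing else is named, with each barrier counted from the reactant at its lowest located minimum. For this step, the calculation finds a barrier of 23.1 kcal/mol in electronic energy above the reactant at its lowest located minimum at B3LYP-D3(BJ)/def2-SVP in the gas phase. Single points on the same structures then yield a barrier of 23.9 kcal/mol in electronic energy above the reactant at its lowest located minimum at B3LYP/6-31G(d)//B3LYP-D3(BJ)/def2-SVP in the gas phase. The remaining level gives a barrier of 25.5 kcal/mol in electronic energy above the reactant at its lowest located minimum at M06-2X/def2-TZVP//B3LYP-D3(BJ)/def2-SVP in the gas phase.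

Now the two ends of the step, `COC1=CC(=O)[C@H]1C(F)F` and `CO/C(C=C=O)=C/C(F)F`, each taken as a separate molecule. Their comparison starts from a 1.2 kcal/mol reaction energy in electronic energy between the separate, relaxed molecules of the two sides at B3LYP-D3(BJ)/def2-SVP in the gas phase. The single points on these minima yield a 2.6 kcal/mol reaction energy in electronic energy between the separate, relaxed molecules of the two sides at B3LYP/6-31G(d)//B3LYP-D3(BJ)/def2-SVP in the gas phase. The remaining level gives a 1.0 kcal/mol reaction energy in electronic energy between the separate, relaxed molecules of the two sides at M06-2X/def2-TZVP//B3LYP-D3(BJ)/def2-SVP in the gas phase.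

What separates each single-point barrier from the barrier at the geometry's own level? In electronic energy in the gas phase, the change from B3LYP-D3(BJ)/def2-SVP to B3LYP/6-31G(d)//B3LYP-D3(BJ)/def2-SVP moves the barrier, counted from the reactant at its lowest located minimum, by 0.9 kcal/mol, which counts as about the same. For the remaining level, in electronic energy in the gas phase, the change from B3LYP-D3(BJ)/def2-SVP to M06-2X/def2-TZVP//B3LYP-D3(BJ)/def2-SVP raises the barrier, counted from the reactant at its lowest located minimum, by 2.4 kcal/mol.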